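A: The forecaster thought first of a fragmentation: a ring of five atoms holding two oxygens, fused to a ring of three carbons, falling into two carbonyl products. The reactant is `[O:4]1[CH2:5][O:6][C@@H:8]2[CH2:3][C@H:7]12`, the products are `[O:6]=[CH:8][CH:7]=[CH2:3]` and `[O:4]=[CH2:5]`.

B: Read me the bonds as drawn.

A: C3-C8 breaks, C7-O4 breaks, C5-O6 breaks. C3-C7 rises to a double bond, and so do O4-C5 and O6-C8. At the saddle point the reacting atoms form a ring of six atoms.

B: How did the forecaster get to a barrier?

A: The forecaster reasoned that breaking three single bonds in a rigid cage with poor orbital alignment should be costly. It thought that opening the small ring and the lone pair of O6 next to C8 should bring the cost down somewhat, and that the pure functional should do the same. The barrier it expected remained a large one.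

B: And the lengths?

A: The forecaster argued that C3-C8 should be weakened by O6 pushing toward the new carbonyl group, and it expected that bond to be partly broken at the saddle point. The forecaster pictured C5-O6 as cleaving readily, since O4 would stabilise positive character developing at C5. It therefore expected C5-O6 to be the more stretched of the two.

B: The look of the transition state?

A: The forecaster judged that the main bonds would be well elongated with the fragments not yet apart. It assumed a reaction energy near zero, so it guessed central.

The saddle point and the energies at B97-D3/def2-mSVP are those of the data set of Grambow, Pattanaik and Green: electronic energies in the gas phase, each side as the set optimised it, the molecules of a side together as one complex. The set checked that the motion of the imaginary mode fits the bonds that change and reports no path followed down from the saddle point. Bond orders (Wiberg, IAO basis) and IAO charges are ours, at B3LYP-D3(BJ)/def2-SVP on the set's geometries, as is any energy named at that level.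

B: Take the carbon-carbon bond of the small ring.

A: The optimised structures have C3-C8 at 1.51 Å in the reactant and C3-C8 at 2.19 Å at the transition state. For this distance, the forecast of 1.95 Å for C3-C8 was 0.24 Å too short.

B: Now the acetal bond.

A: Here the geometries show C5-O6 at 1.43 Å in the reactant and C5-O6 at 1.67 Å at the transition state. The forecast of 2.00 Å for C5-O6 was 0.33 Å too long.

B: What about the third breaking bond, C7-O4?

A: It stands with C7-O4 at 1.42 Å in the reactant and C7-O4 at 1.71 Å at the transition state. Set beside its neighbour, C5-O6 at the transition state, 1.67 Å, is shorter than C7-O4, 1.71 Å.

B: Lengths of unlike bonds are hard to compare. How far has each come in bond order?

A: In shares: C3-C8 has made 60% of its change in bond order at the transition state, C7-O4 has made 43% of its change in bond order, and C5-O6 has made 33% of its change in bond order. At the transition state, C5-O6 is less advanced than C3-C8.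

B: Do the bonds that gain double-bond character show the same spread?

A: The analysis assigns a bond order of 1.31 for C3-C7 at the transition state, a bond order of 1.24 for O4-C5 and a bond order of 1.38 for O6-C8. The step as a whole has a synchronicity of 0.84 at the transition state.

B: Is there any charge at C8 or C3?

A: C8 carries 0.05 e on C8 in the reactant and 0.15 e on C8 at the transition state. C3 carries -0.30 e on C3 in the reactant and -0.41 e on C3 at the transition state.

B: And averaged over the three breaking bonds?

A: The three breaking bonds have made 45% of their change in bond order on average. As to where the saddle point lies between the two sides, the blind forecast that the transition state would be central holds: the transition state is central.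

B: Then the energies. What separates the two sides?

A: The calculation gives a -8.5 kcal/mol reaction energy. The way back has a reverse barrier of 41.8 kcal/mol above the products' complex.

B: How high is the forward step?

A: The saddle point stands at a barrier of 33.3 kcal/mol above the reactant. On that height, the blind forecast of 60.0 kcal/mol for the barrier was 26.7 kcal/mol too high. A second calculation, at the more reliable ωB97M-V/def2-TZVP//B3LYP-D3(BJ)/def2-SVP, gives this step a forward barrier of 47.5 kcal/mol.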